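`c1cn(c(=[O:5])[c:2]([NH:7][C:4](=[O:1])[C:3](=[O:8])O)[cH:6]1)CC(N[C@H](C(=O)C(F)(F)F)C(C)C)=O`

C4-N7 is the bond that moves. Here is the whole molecule: `c1cn(c(=[O:5])[c:2]([NH:7][C:4](=[O:1])[C:3](=[O:8])O)[cH:6]1)CC(N[C@H](C(=O)C(F)(F)F)C(C)C)=O` No bond forms or breaks: this is a rotation about the bond from carbon to nitrogen in an N-aryl amide. I read the labels one by one. C4 holds the carbonyl oxygen O1 and the acid carbon C3. C3 carries a hydroxyl group and O8, its carbonyl oxygen. N7 holds H7 and the ring carbon C2. The ring is a six-membered pyridone. O5 sits on the ring carbon beside C2, and C6 lies on the other side of C2. The ring nitrogen carries a tail with an amide, an isopropyl group and a trifluoroacetyl end. I leave that tail aside for now. H7 and C2 trade places: H7 is on the side of O1 in the form it leaves, C2 in the form it reaches. The origin of the coordinates and energies is a neural network potential named OrbMol v2.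

The forecaster took the start for the less favoured arrangement of a secondary oxalyl amide, with H7 on the O1 side and the ring pushed against the acid group. It put the end clearly lower, for there the ring could lie flat and share the nitrogen's electrons, H7 could bridge to O5 and O8, and a ring hydrogen could touch O1. It allowed that the acid hydroxyl might reach O5 in the start and win back part of the loss. For the barrier, it reasoned that the nitrogen lone pair had to stop donating into C4, a donation that the electron-poor oxalyl carbonyl strengthened and the aryl group weakened. It judged that cost from the stable form, took off the gap to the higher start, and noted that the saddle also gave up some hydrogen bonding. At the saddle it saw the axis lose its partial double bond character and stretch toward a single bond between a pyramidalizing nitrogen and an electron-poor carbonyl carbon.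

Now I turn to the energies. Gas-phase electronic energy is meant, counted from the starting form, except where stated. The turn costs a barrier of 12.9 kcal/mol in electronic energy. The path was followed from a single initial conformer. The forecast of 14.5 kcal/mol for the barrier in electronic energy came out 1.6 kcal/mol too high. I add 12.5 kcal/mol as the free energy of activation at 298 K (Grimme's treatment of low modes). I also note 20.7 kcal/mol in electronic energy for the reverse step. The step ends 7.8 kcal/mol below its start in electronic energy. In free energy at 298 K, the end minus the start is -7.6 kcal/mol. On the end minus the start in electronic energy the forecaster named -5.5 kcal/mol, which is 2.3 kcal/mol too high.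

Now I walk the path atom by atom. The torsion angle O1-C4-N7-H7 goes from about 0° in the form it leaves to 114° at the saddle point and to about 180° in the form it reaches. At the saddle point the torsion O1-C4-N7-C2 comes to -110°; it is about -170° in the form it leaves and about 0° in the form it reaches. At the transition state both groups on N7 lean away from O1, one on each face of the carbonyl plane. Only one of the two paths over the top was calculated. C4-N7 comes to 1.44 Å at the saddle point, against 1.37 Å in the form it leaves and 1.35 Å in the form it reaches. For the axis at the saddle point the guess was 1.43 Å, 0.01 Å too short. The total of the bond angles around N7 goes from 359° in the form it leaves to about 345° at the transition state and to 360° in the form it reaches. In the form it leaves C4-C3 is 1.53 Å, at the saddle point 1.54 Å, in the form it reaches 1.54 Å. The group joined through C2-N7 turns as well. At the saddle point the twist about C2-N7 (zero when flat) comes to about 0°; it is about 35° in the form it leaves and about 0° in the form it reaches. Last comes the swing toward the oxygens. In the form it leaves the distance H7···O8 is 3.8 Å, at the saddle point 2.7 Å, in the form it reaches 2.2 Å. At the saddle point the contact H7···O5 is 3.6 Å; it is 3.6 Å in the form it leaves and 2.2 Å in the form it reaches. The potential stands in for ωB97M-V in def2-TZVPD.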